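The bonds to be made and broken stand in the reaction as drawn: `O=[C:8]=[C:5](F)F.CO[C:6]#[CH:7]>>CO[C:6]1=[CH:7][C:8](=O)[C:5]1(F)F`. As drawn, from left to right, this step is a [2+2] cycloaddition of a ketene with an alkyne to a cyclobutenone. The ketene is difluoroketene, `O=[C:8]=[C:5](F)F`, whose two carbon atoms are C5 at the end and C8 in the middle of its cumulated chain. The alkyne is methoxyacetylene, `[CH:7]#[C:6]OC`, with C6 and C7 as the two carbon atoms of its triple bond. The product, `CO[C:6]1=[CH:7][C:8](=O)[C:5]1(F)F`, is a cyclobutenone: a four-membered ring of carbon atoms that holds one ketone group and one alkene. Two bonds form, C5-C6 and C8-C7. C5-C8, a double bond in the ketene, drops to a single bond. C7-C6, a triple bond in the alkyne, drops to a double bond. At the reacting atoms, C5 bears two fluorine atoms, C6 bears the methoxy group, C7 bears one hydrogen atom, and C8 bears the oxygen atom of the carbonyl group. Both reaction energies are differences between the separate, relaxed molecules of the two sides, product side less reactant side; energies, geometries and harmonic frequencies alike come from B3LYP-D3(BJ)/def2-SVP, gas phase; in this class two molecules become one; 298.15 K, every species an ideal gas at 1 atm. A correction of +17.3 kcal/mol leads from this step's reaction energy of -86.3 kcal/mol in electronic energy to -69.0 kcal/mol in free energy. By itself the entropy term is +14.1 kcal/mol: of two molecules' translation and rotation only one molecule's is left in the product; zero-point energy and thermal enthalpy make up the other +3.2 kcal/mol of the correction. Taking every class together, over 22,021 computed steps in which two molecules become one, none larger than 28 non-hydrogen atoms, the correction has a median of +18.1 kcal/mol, and four in five lie between +16.1 kcal/mol and +19.7 kcal/mol; without a class to go by, the estimate is the electronic reaction energy plus 18.1 kcal/mol, give or take 2.0 kcal/mol. That count is mostly of cycloadditions, though, and a whole class of any kind can lie outside its margin, often at about 15 kcal/mol. +15.9 kcal/mol is the median correction of 76 counted steps of this one class; four in five of them lie from +15.0 kcal/mol to +17.3 kcal/mol; this step lies at the upper end of that range. The class's rule gives a further step's reaction energy in free energy as its electronic reaction energy plus 15.9 kcal/mol, give or take 1.4 kcal/mol (how far that range reaches from its median); both margins are on the correction between the two kinds of energy, neither on the level's own error. This step by the coarser rule: -68.2 kcal/mol, against -69.0 kcal/mol from the calculation, a gap of 0.8 kcal/mol, inside that rule's margin of 2.0 kcal/mol. By the class's median, -86.3 kcal/mol plus 15.9 kcal/mol, the estimate for this step is -70.4 kcal/mol: a gap of 1.4 kcal/mol to the computed -69.0 kcal/mol, inside the class's margin of 1.4 kcal/mol; on this step the rule by the count of molecules is the closer of the two.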